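Here is the compound, walked from its methoxy end: `C1(=C\c2[nH]ccc2OC)/c2c(NC1=O)ccc(c2C#[C:7][C:6]1([OH:4])[CH2:8][CH2:3][O:2][CH2:5][CH2:1]1)F`

The methoxy group sits on a pyrrole, and the pyrrole carbon between that group and the ring nitrogen carries a methine carbon, joined by a double bond to the oxindole. On the benzene ring of the oxindole, a fluorine sits next to an alkyne, whose far carbon, C7, is bonded to C6. C6 carries the hydroxyl O4 and belongs to an ether ring, which runs C6-C1-C5-O2-C3-C8 and back to C6, with O2 across from C6. All the motion lives in that ring. No bond forms or breaks: this is a tetrahydropyran ring leaving its chair. C7 on C6 is axial and O4 on C6 is equatorial in the starting chair. Whether this chair is the lower of the two was not computed. The source of the geometries and energies is OrbMol v2, which is a neural network potential.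

The forecaster saw O2 straight across from the fully substituted C6 and reasoned that leaving the chair meant forcing the ring torsions through near-eclipsed arrangements. The carbon-oxygen bonds were shorter than carbon-carbon bonds and the oxygen carried no hydrogens, so torsional strain at that end seemed somewhat lower than in cyclohexane, and the forecaster placed the barrier a little below the cyclohexane value. The slim, linear alkyne seemed to suffer very little as an axial group, which left the chair almost no strain to release and the twist form little relief to gain. The quaternary centre, the forecaster thought, stiffened the torsions about C6-C1 and C6-C8 and pushed the barrier up a touch. Working the other way, the twist-boat brought C6 and O2 nearer, and the hydroxyl hydrogen might lean towards the ring oxygen in a weak, strained internal hydrogen bond. The distant oxindole and pyrrole were judged spectators.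

A chair stands at the start and a twist-boat at the end. Barriers start from the first minimum, as gas-phase electronic energy, where nothing else is named. The ring makes a climb of 11.1 kcal/mol in electronic energy to the saddle point. The path started from one starting conformer. The guess for the barrier in electronic energy, 10.0 kcal/mol, was 1.1 kcal/mol too low. Adding the thermal terms gives a free energy barrier of 10.7 kcal/mol at 298 K (low modes after Grimme). The potential stands in for ωB97M-V with def2-TZVPD. The second minimum sits 7.0 kcal/mol above the first in electronic energy. On end minus start in electronic energy the forecaster gave 5.2 kcal/mol, which is 1.8 kcal/mol too low. In free energy at 298 K, the end minus the start is 6.7 kcal/mol. The twist-boat sits behind a return barrier of 4.1 kcal/mol in electronic energy. The total pucker of the ring moves from 0.57 Å through 0.58 Å in the transition structure to 0.76 Å. The step stops before the inverted chair, which was left out.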